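The diene `Cl[C:2]1=[CH:7]C[CH:5]=[CH:1]1` is a ring of five carbons with a chlorine on C2, one of its two inner carbons. C2 is doubly bonded to C7 and singly bonded to C1, and C1 is doubly bonded to C5. The diene ends are C5 and C7, and a methylene group links them. C7 stands right beside the chlorinated carbon, while C1 lies between C5 and that carbon. The imine `C/[N:9]=[CH:3]/C1CCC1` has a cyclobutyl group on C3 and a methyl group on N9, and these two reacting atoms are joined by a double bond.

Which end meets which? In the para pairing, C5-C3 and C7-N9 form: `Cl[C:2]1=[CH:7]C[CH:5]=[CH:1]1.C/[N:9]=[CH:3]/C1CCC1>>C[N:9]1[C@H:7]2C[C@H:5]([CH:1]=[C:2]2Cl)[C@H:3]1C1CCC1`. In the meta pairing, C7-C3 and C5-N9 form: `Cl[C:2]1=[CH:7]C[CH:5]=[CH:1]1.C/[N:9]=[CH:3]/C1CCC1>>C[N:9]1[C@H:5]2C[C@H:7]([C:2](Cl)=[CH:1]2)[C@H:3]1C1CCC1`. In the para pairing as drawn, C3-N9 drops to a single bond, C5-C1 drops to a single bond, C2-C7 drops to a single bond, and C1-C2 rises to a double bond. The meta pairing changes the same four bonds in the same way.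

Each pairing comes in two forms, exo and endo, named by the cyclobutyl group. That makes four paths, each with a ring of six reacting atoms at its transition state. The products of the exo para, endo para, exo meta and endo meta paths are, in that order, `CN1[C@H](C2CCC2)[C@H]2C=C(Cl)[C@@H]1C2`, `CN1[C@H]2C[C@H](C=C2Cl)[C@@H]1C1CCC1`, `CN1[C@@H]2C=C(Cl)[C@@H](C2)[C@H]1C1CCC1` and `CN1[C@H](C2CCC2)[C@H]2C[C@@H]1C=C2Cl`.

What would one expect from the structures alone? The forecaster reasoned that C3 was the electrophilic end of the imine. It reasoned that the chlorine would act as a weak donor and raise the electron density at C7 more than at C5. The forecaster argued that pairing C7 with C3 would join the more nucleophilic diene end to the more electrophilic imine end. It reasoned that the para pairing would be electronically less favourable and would cost more. The forecaster judged that exo would be favoured in both pairings. It judged that this preference would outweigh the one set by the chlorine. The forecaster expected that the barriers would rise from exo meta through exo para and endo meta to endo para.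

The level is ωB97M-V/def2-TZVP//B3LYP-D3(BJ)/def2-SVP in the gas phase, the energies are given in electronic energy and a barrier is counted from the separated molecules, unless something else is named. The blind forecast that the barriers would rise in the order the exo meta path, the exo para path, the endo meta path and the endo para path holds as far as the calculation tells them apart: in rising order of the barrier in electronic energy above the separated molecules at ωB97M-V/def2-TZVP//B3LYP-D3(BJ)/def2-SVP in the gas phase: the exo meta path, 22.3 kcal/mol, and the exo para path, 23.3 kcal/mol, about the same; the endo meta path, 25.0 kcal/mol; the endo para path, 26.1 kcal/mol.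

What do the forming bonds look like at each saddle point? By bond order is meant the Wiberg bond order in the IAO basis, by charge the IAO charge, at B3LYP-D3(BJ)/def2-SVP. In the para pair, the optimised structures have C5-C3 at 2.13 Å and C7-N9 at 2.08 Å at the transition state of the exo para path, and C5-C3 at 2.14 Å and C7-N9 at 2.05 Å at the transition state of the endo para path. In the meta pair, the optimised structures have C7-C3 at 2.10 Å and C5-N9 at 2.10 Å at the transition state of the exo meta path, and C7-C3 at 2.13 Å and C5-N9 at 2.08 Å at the transition state of the endo meta path.

How far has each bond come? C5-C3 and C7-N9 are about equally far along at the transition state of the exo para path, and at the transition state of the endo para path, C5-C3 and C7-N9 are about equally far along. For the meta pair, C7-C3 and C5-N9 are about equally far along at the transition state of the exo meta path, and C7-C3 and C5-N9 are about equally far along at the transition state of the endo meta path. As for the position along the path, the transition state is central in all four paths.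

How do the barriers stand pair by pair? The barrier in electronic energy above the separated molecules at ωB97M-V/def2-TZVP//B3LYP-D3(BJ)/def2-SVP in the gas phase of the exo meta path and that of the exo para path lie 1.0 kcal/mol apart, which counts as about the same. The exo meta path and the exo para path lie too close to name a winner. Set against the endo meta path, the barrier in electronic energy above the separated molecules at ωB97M-V/def2-TZVP//B3LYP-D3(BJ)/def2-SVP in the gas phase of the exo meta path lies 2.7 kcal/mol below that of the endo meta path. Set against the endo para path, the barrier in electronic energy above the separated molecules at ωB97M-V/def2-TZVP//B3LYP-D3(BJ)/def2-SVP in the gas phase of the exo meta path lies 3.8 kcal/mol below that of the endo para path. Across the four paths the calculation spans a range of 3.8 kcal/mol between the lowest and the highest value of the barrier in electronic energy above the separated molecules at ωB97M-V/def2-TZVP//B3LYP-D3(BJ)/def2-SVP in the gas phase in the series.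

A second set of barriers stands beside these. The exo pair has a barrier on the exo meta path of 18.0 kcal/mol in electronic energy above the separated molecules at B3LYP-D3(BJ)/def2-SVP in the gas phase, and a barrier on the exo para path of 18.6 kcal/mol in electronic energy above the separated molecules at B3LYP-D3(BJ)/def2-SVP in the gas phase. The endo pair has a barrier on the endo meta path of 19.8 kcal/mol in electronic energy above the separated molecules at B3LYP-D3(BJ)/def2-SVP in the gas phase, and a barrier on the endo para path of 21.7 kcal/mol in electronic energy above the separated molecules at B3LYP-D3(BJ)/def2-SVP in the gas phase.

Now the four products. In rising order of the reaction energy in electronic energy between the separate, relaxed molecules of the two sides at ωB97M-V/def2-TZVP//B3LYP-D3(BJ)/def2-SVP in the gas phase: the exo para path, -19.6 kcal/mol, and the exo meta path, -19.4 kcal/mol, about the same; the endo meta path, -17.4 kcal/mol, and the endo para path, -17.0 kcal/mol, about the same. Does the reaction energy go along with the barrier here?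

Among the four paths, in every pair that differs in both, the lower barrier in electronic energy above the separated molecules at ωB97M-V/def2-TZVP//B3LYP-D3(BJ)/def2-SVP in the gas phase goes with the lower reaction energy between the separate, relaxed molecules of the two sides; in one further pair the barrier differs though the reaction energy does not.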